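Look at what sits around the reacting atoms in `COC(=O)[C@H]1CN(C)CC[C@@H:1]1[c:5]1ccc2ccccc2c1.O=C1c2ccccc2C(=O)[N:9]1[O:3]>>COC(=O)[C@H]1CN(C)CC[C:1]1[c:5]1ccc2ccccc2c1.O=C1c2ccccc2C(=O)[N:9]1[OH:3]`. In the substrate, C1 is a ring carbon that bears H1 and, through C5, the naphthyl group. Its neighbour in the ring carries the methyl ester group, and the ring nitrogen carries a methyl group. In the phthalimide oxyl, the radical oxygen O3 sits on N9, and N9 stands between two carbonyl groups. C1-H1 has to break and H1-O3 has to form.

This is a hydrogen atom transfer to the phthalimide N-oxyl radical.

The forecaster had the structures, the changing bonds, the method and what was asked, and no number. The forecaster reasoned that the radical left on C1 would spread into the naphthalene ring. The forecaster thought a tertiary centre would weaken the bond further. It expected the ring and the ester-bearing carbon to hinder the approach of the radical. The forecaster judged that the ester would pull away a little electron density and slightly oppose a polar transition state. The forecaster reasoned that lost zero-point energy in the stretching mode would lower the barrier, and it thought the tighter transition state would add a little free energy back. The forecaster thought the new bond to oxygen would be moderately strong, so the step should be close to thermoneutral. It expected a nearly central transition state. The forecaster expected the carbon-hydrogen distance there to exceed the oxygen-hydrogen one because carbon-hydrogen bonds are intrinsically longer.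

For scale, the computation yields C1-H1 measuring 1.09 Å at the path's start and an H1-O3 distance of 0.98 Å at the path's product end. The optimised transition state has lengths of 1.28 Å for H1-O3 and 1.29 Å for C1-H1. The forecast of 1.20 Å for H1-O3 turned out 0.08 Å too short. On the breaking bond, the forecast of 1.30 Å for C1-H1 turned out 0.01 Å too long.

What of the bonds next to the reacting atoms? The naphthyl link shows C1-C5 at 1.52 Å at the reactant end of the path, a C1-C5 distance of 1.48 Å at the saddle point and a C1-C5 distance of 1.41 Å at the product end. On the oxygen side, the calculation gives N9-O3 of length 1.25 Å at the path's reactant end, an N9-O3 distance of 1.32 Å at the saddle and an N9-O3 distance of 1.37 Å at the path's product end.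

How high is the climb? Counting starts at the two partners' complex, with gas-phase free energy (298 K and 1 atm, low modes after Grimme). A neural network potential named OrbMol v2 supplied the geometries and energies. The potential stands in for ωB97M-V/def2-TZVPD. A small network taught on like steps at the potential's target DFT level adjusted the electronic energies and left the geometries unchanged. The calculation puts the step at a 14.5 kcal/mol barrier. The blind guess of 11.0 kcal/mol for the barrier came out 3.5 kcal/mol too low. The step closes with a -2.3 kcal/mol reaction energy from start to end of the path, where the products remain together as one complex. The start is one located arrangement of the partners, in one conformer, which need not be the lowest. The drawing leaves out a hydrogen bond from the former H1 to a carbonyl oxygen (three bonds from C1), present at the end. The thermal terms come from the uncorrected potential.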